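At the reactant end of the path, with every bond still as drawn, the molecule is the sultine `O=[S@@:2]1[CH2:6][C:9](c2ccccc2F)=[CH:3][CH2:5][O:4]1`. Read around its six-membered ring from sulfur, the atoms run S2, C6, C9, C3, C5, O4, and O4 is bonded back to S2. The step as drawn is `O=[S@@:2]1[CH2:6][C:9](c2ccccc2F)=[CH:3][CH2:5][O:4]1>>O=[S:2]=[O:4].Fc1ccccc1[C:9](=[CH2:6])[CH:3]=[CH2:5]`. As drawn, from left to right, this step is a retro-hetero-Diels-Alder loss of sulfur dioxide from a sultine to a diene.

In the sultine, S2 has three connections: a doubly bonded oxygen outside the ring, the ring oxygen O4 and the methylene carbon C6. C6 carries two hydrogens and links S2 to C9. C9 bears the aryl group, a phenyl ring with fluorine on the carbon next to the point of attachment, and is joined to C3 by the one carbon-carbon double bond of the ring. C3 carries one hydrogen and is linked to C5, a second methylene carbon, and C5 is bonded to O4. Among the four ring carbons, C9 alone bears a group other than hydrogen. S2 is drawn with a defined configuration, and that stereocentre is absent from the sulfur dioxide.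

Two bonds of the ring must break: C6-S2 and C5-O4. These two bonds tie the sulfur-oxygen unit to the carbon chain, and with both gone one molecule has become two. Within the chain of C6, C9, C3 and C5, the drawn double bond C9-C3 drops to a single bond, while C6-C9 rises to a double bond and C3-C5 rises to a double bond. The chain ends as the diene `[CH2:5]=[CH:3][C:9](=[CH2:6])c1ccccc1F`, with C6 and C5 as its two methylene ends and the aryl group on the inner carbon C9. In the other fragment, O4-S2 rises to a double bond, and S2 with its two oxygens is the sulfur dioxide `O=S=O`. The aryl group and its fluorine stand outside the bonds that change, and they appear on C9 in the reactant and in the diene alike.

How far a bond has come means the share that it has made of its change in Wiberg bond order between the path's two ends; energies are electronic, at B3LYP-D3(BJ)/def2-SVP, in the gas phase, counted from the minimum at the reactant end of the path. 18.7 kcal/mol is the barrier, +9.2 kcal/mol the reaction energy. At the saddle point C6-S2 measures 2.20 Å (bond order 0.45) and C5-O4 measures 2.01 Å (bond order 0.37). At the saddle point the two breaking bonds have come 57% of their way on the mean; its class, 85 steps computed alike, has a median of 55%, with eight of ten from 52% to 57%: this step lies at the upper edge of that span, within a point of its end. Up to a reaction energy of +7.3 kcal/mol, their median, these steps make up the less uphill half, with saddle points at a median of 54%; the other half at 57%: in this class the bonds have come less far at the saddle points of the less uphill steps; this step is of the more uphill half. Taken class by class, 154 classes computed alike: the classes' saddle points lie at a median of 26% in the third with the most downhill median reaction energies (-108.0 kcal/mol to -35.0 kcal/mol), 39% in the middle third, 51% in the third at the uphill end (-10.0 kcal/mol to +38.3 kcal/mol); this step's class, at +7.3 kcal/mol, belongs to the last third; for related steps textbooks know this direction, the more downhill the earlier the saddle point, as the Hammond postulate. Eight of ten or more of the steps of this step's class keep within 3 points of its median; allow for as much on a next step of the class; less far the less uphill that next step is.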